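The bonds to be made and broken can all be read from the labels of the reaction: `O=[C:4]1[CH2:1][C:8](Cl)=[CH:6][CH2:2][O:3]1>>O=[C:4]=[O:3].Cl[C:8](=[CH2:1])[CH:6]=[CH2:2]`. The step drawn here, read from left to right, is a retro-hetero-Diels-Alder loss of carbon dioxide from a 3,6-dihydro-2-pyranone to a diene. The starting material, `O=[C:4]1[CH2:1][C:8](Cl)=[CH:6][CH2:2][O:3]1`, is a six-membered ring of five carbons and one oxygen, running C4, C1, C8, C6, C2, O3 and back to C4. C4 is the carbonyl carbon of the ester group: it carries the unlabelled carbonyl oxygen and is bonded to the ring oxygen O3 and to the methylene carbon C1. O3 is bonded on its other side to a second methylene carbon, C2. Between these two methylene carbons lies the one carbon-carbon double bond of the ring, C8-C6. C8 bears the chlorine and is bonded to C1; C6 bears one hydrogen and is bonded to C2. Two ring bonds break, C1-C4 and C2-O3, and these are the two bonds that tie C4 and O3 to the chain of C1, C8, C6 and C2. No new bond joins atoms that were apart in the ring. The changes elsewhere are changes of bond order: C1-C8 rises to a double bond, C6-C2 rises to a double bond, O3-C4 rises to a double bond, and C8-C6 drops to a single bond. The ring is gone, and two molecules stand in its place: carbon dioxide, `O=[C:4]=[O:3]`, with C4 now bearing two doubly bonded oxygens, and the diene `[CH2:2]=[CH:6][C:8](=[CH2:1])Cl`, with C1 and C2 as its methylene ends and the chlorine on C8. Both barriers are electronic energies in the gas phase, counted from the reactant at its lowest located minimum, on geometries from B3LYP-D3(BJ)/def2-SVP. This step's barrier reads 40.3 kcal/mol at B3LYP/def2-SVP and 39.4 kcal/mol at B3LYP-D3(BJ)/def2-SVP, a move by -0.9 kcal/mol. Among the 476 steps of its class computed alike the median move is -1.0 kcal/mol; between -1.7 kcal/mol and -0.1 kcal/mol lie eight of ten: this step lies inside that span. A next step of this class computed alike: its barrier at B3LYP/def2-SVP plus the class's median, give or take 0.9 kcal/mol, is what to expect at B3LYP-D3(BJ)/def2-SVP: it held in eight of ten or more of these steps. This step's own sum, 39.3 kcal/mol, misses its barrier at B3LYP-D3(BJ)/def2-SVP by 0.1 kcal/mol: within the allowance.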